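`CC[c:8]1o[cH:3][cH:9][cH:5]1.C=C[CH:2]=[O:1]`

The ring of atoms in which the bonds change counts six at the transition state, C3, C9, C5 and C8 from one molecule and C2 and O1 from the other, in the reaction `CC[c:8]1o[cH:3][cH:9][cH:5]1.C=C[CH:2]=[O:1]>>C=C[C@H:2]1[C@@H:3]2O[C@@:8](CC)([CH:5]=[CH:9]2)[O:1]1`. This transition state is endo, with the vinyl group as the reference group. The step drawn here, read from left to right, is a hetero-Diels-Alder reaction of a diene with a heterodienophile. The diene is `CC[c:8]1[cH:5][cH:9][cH:3]o1`, a furan with an ethyl group on C8; its drawn double bonds are C5-C8 and C3-C9, linked through the single bond C9-C5. The heterodienophile is `C=C[CH:2]=[O:1]`, acrolein, which reacts at its carbonyl group, with C2 as the carbonyl carbon and O1 as the oxygen. The product side holds one molecule, `C=C[C@@H:2]1[O:1][C@:8]2(CC)[CH:5]=[CH:9][C@H:3]1O2`, a bridged bicycle. Two bonds form: C3-C2 joins a furan carbon to the carbonyl carbon, and C8-O1 joins the carbonyl oxygen to the furan carbon that bears the ethyl group. Three drawn double bonds are gone: C5-C8 drops to a single bond, C3-C9 drops to a single bond, and C2-O1 drops to a single bond. C9-C5 rises to a double bond. At the reacting atoms, C8 carries the ethyl group, C3 a hydrogen, and C2 the vinyl group and a hydrogen. The product is drawn with a defined configuration at C2, C3 and C8. In this class two molecules become one; each reaction energy is the difference between the separate, relaxed molecules of the two sides: what the product side has, less what the reactant side has; a single level serves throughout, B3LYP-D3(BJ)/def2-SVP in the gas phase, for geometries and harmonic frequencies too. For this step the calculation gives a reaction energy of 7.0 kcal/mol in electronic energy and of 10.3 kcal/mol with zero-point energy: its correction is +3.3 kcal/mol. Every vibration keeps some energy even at absolute zero, its zero-point energy; two molecules end as one, so free motion has turned into further vibrations, and the product side holds more zero-point energy. Leaving the class aside and counting all 22,029 computed steps in which two molecules become one, none larger than 28 non-hydrogen atoms, the corrections centre on a median of +4.5 kcal/mol, with four in five between +3.4 kcal/mol and +5.6 kcal/mol; for a similar step of a class not counted here: add 4.5 kcal/mol to its electronic reaction energy; margin 1.1 kcal/mol. That count is mostly of cycloadditions, though, and a whole class of any kind can lie outside its margin. Set apart as this class, 648 counted steps show a median correction of +5.0 kcal/mol, with +3.4 kcal/mol to +5.7 kcal/mol for four in five; the step told here stands under that range. The class's rule gives a further step's reaction energy with zero-point energy as its electronic reaction energy plus 5.0 kcal/mol, give or take 1.6 kcal/mol, that range's farthest reach from its median; the margins told here describe the correction's spread, not the reaction energy's accuracy. For this step the count of molecules alone leads to 11.5 kcal/mol, the calculation to 10.3 kcal/mol: a gap of 1.2 kcal/mol, outside the count's margin of 1.1 kcal/mol. With the class's median instead, 7.0 kcal/mol plus 5.0 kcal/mol makes 12.0 kcal/mol, 1.7 kcal/mol away from the computed 10.3 kcal/mol, outside the class's margin of 1.6 kcal/mol; of the two the rule by the count of molecules lands nearer.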